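A first look at the two structures would fix on their methyl groups, a pair on each of two carbons. The step as drawn is `C[C:5](C)=[N+:6]=[N-:2].C[C:7](C)=[CH:1]C1CC1>>C[C:5]1(C)[N:6]=[N:2][C@@H:1](C2CC2)[C:7]1(C)C`. The step drawn here, read from left to right, is a 1,3-dipolar cycloaddition of a diazo compound to an alkene. Partner A is `C[C:5](C)=[N+:6]=[N-:2]`, which bears N2, C5 and N6, and partner B is `C[C:7](C)=[CH:1]C1CC1`, which bears C1 and C7.

In the drawing, C5 bears two methyl groups and is doubly bonded to N6, which carries a formal positive charge, and N6 is joined to the terminal N2, which carries a formal negative charge. C7 also bears two methyl groups and is doubly bonded to C1, and C1 carries one hydrogen and the cyclopropyl group. The new bonds are C5-C7 and N2-C1, and they close a five-membered ring of C5, N6, N2, C1 and C7. In that ring C5-N6 drops to a single bond and C7-C1 drops to a single bond, while the cyclopropyl group stays on C1 as a substituent.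

The forecaster reasoned that C5 and C7 would meet with two methyl groups on each side. It expected C5-C7 to be the longer and less developed of the two new bonds at the transition state. The forecaster reasoned that N2-C1 would be the more advanced bond, with a nitrogen free of substituents meeting a carbon that bears only the cyclopropyl group. The forecaster thought that the contact between C5 and C7 would raise the barrier above that of a simple terminal alkene. It judged that the cyclopropyl group would be only weakly activating and would take no direct part. The forecaster concluded that the transition state would be central, and it argued that the uneven development of the nitrogen-carbon bond pointed that way.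

Now the geometry, beginning with the carbon-carbon contact. The product ring has C5-C7 measuring 1.57 Å at the product end of the path, and the optimised structure of the saddle region has C5-C7 measuring 2.34 Å at the transition state. The forecast of 2.35 Å for C5-C7 was 0.01 Å too long, which counts as a hit. The nitrogen-carbon contact comes next, with N2-C1 measuring 1.49 Å at the product end of the path and then N2-C1 measuring 2.21 Å at the transition state. The forecast of 2.15 Å for N2-C1 was 0.06 Å too short, which counts as a hit.

How far have the bonds come at this point of the path? Charges are IAO charges and bond orders are Wiberg bond orders in the IAO basis, at B3LYP-D3(BJ)/def2-SVP. The two new bonds can be compared directly: the bond order of C5-C7 at the transition state, 0.33, and that of N2-C1, 0.32, are about the same. The bonds of the partners themselves stand at a C5-N6 bond order of 1.23 at the transition state, a C7-C1 bond order of 1.49 and an N6-N2 bond order of 2.25. Along the path the bonds change in one stage, and along the path C5-C7 and N2-C1 change together. C5-C7 has covered 34% of the way to its product bond order at the transition state, and N2-C1 has covered 33% of the way to its product bond order. At the transition state, C5-C7 and N2-C1 are about equally far along. On average the two forming bonds stand at 34% of their change in bond order at the transition state. The blind forecast that the transition state would be central does not hold: the saddle point is early.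

The charges come next. Between the molecules, partner A has given up 0.05 e of charge at the transition state, and partner B has taken up 0.05 e of charge at the transition state. At the carbon end of the dipole, the calculation has -0.06 e on C5 at the reactant end of the path and then 0.02 e on C5 at the transition state. At the nitrogen end, the values are -0.19 e on N2 at the reactant end of the path and then -0.11 e on N2 at the transition state.

Energies enter from here on. Unless the sentence names something else, read every energy as electronic energy at ωB97M-V/def2-TZVP on geometries from B3LYP-D3(BJ)/def2-SVP in the gas phase and every barrier as measured from the complex of the two partners. Partner A has the HOMO of partner A at -5.4 eV at B3LYP-D3(BJ)/def2-SVP and the LUMO of partner A at -1.0 eV at B3LYP-D3(BJ)/def2-SVP. Partner B has the HOMO of partner B at -6.0 eV at B3LYP-D3(BJ)/def2-SVP and the LUMO of partner B at 0.6 eV at B3LYP-D3(BJ)/def2-SVP. Pairing these orbitals across the two molecules, the gap from the HOMO of partner A to the LUMO of partner B at B3LYP-D3(BJ)/def2-SVP, 6.0 eV, is larger than the gap from the HOMO of partner B to the LUMO of partner A at B3LYP-D3(BJ)/def2-SVP, 5.0 eV.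

Reshaping each molecule for the encounter has its own price: the electronic distortion energy of partner B at B3LYP-D3(BJ)/def2-SVP in the gas phase, 12.1 kcal/mol, is smaller than that of partner A, 20.4 kcal/mol. Against these prices stands an electronic interaction energy of -17.8 kcal/mol between the two distorted partners at the transition state at B3LYP-D3(BJ)/def2-SVP in the gas phase. Closing the ring comes with a -33.6 kcal/mol reaction energy between the minima at the two ends of the path, in electronic energy at ωB97M-V/def2-TZVP//B3LYP-D3(BJ)/def2-SVP in the gas phase.

How high is the climb to the transition state? Keeping the structures of the saddle point and of the minima on both sides as B3LYP-D3(BJ)/def2-SVP gave them, the barrier in electronic energy above the complex of the two partners in the gas phase is 21.5 kcal/mol at B3LYP-D3(BJ)/def2-SVP, 20.7 kcal/mol at B3LYP-D3(BJ)/6-31G(d), 21.0 kcal/mol at PBE0-D3(BJ)/def2-SVP, 24.3 kcal/mol at ωB97X-D/def2-SVP and 23.2 kcal/mol at ωB97M-V/def2-TZVP. The blind forecast of 18.5 kcal/mol for the barrier in electronic energy above the complex of the two partners at ωB97M-V/def2-TZVP//B3LYP-D3(BJ)/def2-SVP in the gas phase was 4.7 kcal/mol too low.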